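Question: in `C[O:6][C:4](C)(C)[CH2:2][N:5](C)N>>C[O:6][CH2:2][C:4](C)(C)[N:5](C)N`, how high is the barrier, how long are the two bonds at C4 at the saddle point, and where along the path does the saddle point lie?

To the forecaster this looked like an exchange of two substituents between neighbouring carbons. As drawn, the methoxy oxygen O6 sits on C4, the carbon that carries two methyl groups, and the hydrazine nitrogen N5 sits on the methylene carbon C2. In the product `C[O:6][CH2:2][C:4](C)(C)[N:5](C)N` the two have changed places. C4-O6 breaks and C2-N5 breaks; C4-N5 forms and C2-O6 forms. The reacting atoms C2, C4, N5 and O6 make a ring of four atoms at the transition state.

The forecaster reasoned that moving four electrons through so small a ring with poor overlap should be costly. It thought that the two methyl groups on C4 would give some relief, since C4 was expected to take on cationic character as its bond to oxygen stretched. The forecaster pictured the hydrazine nitrogen as a good donor that could reach toward this carbon. Weighing cost against relief, the forecaster concluded that the barrier should lie above that of ordinary pericyclic reactions yet remain limited.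

On the lengths, the forecaster judged oxygen to be the weaker nucleophile of the two migrants. It reasoned that the loss of the carbon-oxygen bond at the tertiary carbon should therefore run slightly ahead of the making of the carbon-nitrogen bond there. The forecaster expected both distances to be stretched to a like degree, with the nitrogen contact expected to be the longer one.

On the position, the forecaster argued that swapping an ether oxygen and an amine nitrogen between a primary and a tertiary carbon should change the energy only slightly. It inferred that the saddle point would lie in the middle of the path.

Now the calculation, beginning with geometry. In the reactant `C[O:6][C:4](C)(C)[CH2:2][N:5](C)N` the optimised structure has C4-O6 at 1.43 Å at the reactant end of the path and C2-N5 at 1.46 Å. At the saddle point, which carries a single imaginary frequency of 513i cm-1, the nitrogen side of the tertiary carbon comes out as C4-N5 at 1.72 Å at the transition state. The forecast of 2.15 Å for C4-N5 came out 0.43 Å too long. The oxygen side of the same carbon is found as C4-O6 at 2.40 Å. For this distance, the forecast of 2.05 Å for C4-O6 came out 0.35 Å too short. The two bonds at the methylene carbon complete the ring, with C2-O6 at 2.27 Å and C2-N5 at 1.58 Å.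

How far has each bond come? A convention is needed here: charges are IAO charges and bond orders are Wiberg bond orders in the IAO basis, at B3LYP-D3(BJ)/def2-SVP. The oxygen carries -0.40 e on O6 at the reactant end of the path and -0.77 e on O6 at the transition state. At the tertiary carbon, C4-O6 stands at 93% of its change in bond order, while C4-N5 stands at 65% of its change in bond order. At the methylene carbon, C2-N5 stands at 25% of its change in bond order, and C2-O6 stands at 10% of its change in bond order. Over the whole ring, on average the four forming and breaking bonds stand at 48% of their change in bond order. As to where the saddle point lies: the blind forecast that the transition state would be central holds: this is a central transition state.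

Last, the energies. Their convention: unless something else is named, an energy here is an electronic energy at M06-2X/def2-TZVP on geometries from B3LYP-D3(BJ)/def2-SVP in the gas phase, and a barrier is counted from the minimum at the reactant end of the path. The two ends of the path are separated by a 1.5 kcal/mol reaction energy in electronic energy between the minima at the two ends of the path at M06-2X/def2-TZVP//B3LYP-D3(BJ)/def2-SVP in the gas phase. For the climb, two other levels come before the reference one: the computed values are a 78.5 kcal/mol barrier in electronic energy above the minimum at the reactant end of the path at B3LYP-D3(BJ)/def2-SVP in the gas phase and a 78.7 kcal/mol barrier in electronic energy above the minimum at the reactant end of the path at ωB97M-V/def2-TZVP//B3LYP-D3(BJ)/def2-SVP in the gas phase. The answer to the question of height is a 79.9 kcal/mol barrier in electronic energy above the minimum at the reactant end of the path at M06-2X/def2-TZVP//B3LYP-D3(BJ)/def2-SVP in the gas phase. The blind forecast of 49.0 kcal/mol for the barrier in electronic energy above the minimum at the reactant end of the path at M06-2X/def2-TZVP//B3LYP-D3(BJ)/def2-SVP in the gas phase came out 30.9 kcal/mol too low.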